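`CCC[CH2:9][CH2:6][O:5][C:2](SC)=[S:3]>>CCC[CH:9]=[CH2:6].CS[C:2](=[O:5])[SH:3]`

`CS[C:2](=[S:3])[O:5][CH2:6][CH2:9]CC#N>>CS[C:2]([SH:3])=[O:5].N#CC[CH:9]=[CH2:6]`

As drawn, from left to right, either reaction is a Chugaev elimination.

The propyl member and the cyanomethyl member share one reacting core, a xanthate ester. Its central carbon C2 carries a methylsulfanyl group, is doubly bonded to S3 and singly bonded to O5. From O5 the chain runs through the methylene carbon C6 to C9, and C9 bears H9. The reactant of the propyl member is a methyl pentyl xanthate, and that of the cyanomethyl member a methyl cyanopropyl xanthate. In each reaction the H9-S3 bond forms, and the H9-C9 and C6-O5 bonds break. C9-C6 rises to a double bond, O5-C2 rises to a double bond, and C2-S3 drops to a single bond. The atoms H9, S3, C2, O5, C6 and C9 make up the ring of six atoms at the transition state. One group differs: the substituent on C9, a reacting atom that gives up H9. It is a propyl group in the propyl member and a cyanomethyl group in the cyanomethyl member, whose cyano group is attached to C9 through a methylene carbon. The propyl member gives the alkene `[CH2:6]=[CH:9]CCC`, the cyanomethyl member the alkene `[CH2:6]=[CH:9]CC#N`. Both give the dithiocarbonate `CS[C:2](=[O:5])[SH:3]`, with the former H9 on S3.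

The two barriers have one kind of zero: the reactant at its lowest located minimum; no structure is optimised anew for either level: the geometries are those of B3LYP-D3(BJ)/def2-SVP; two barriers that lie 1.0 kcal/mol or less apart count as too close to call; all barriers here are electronic energies in the gas phase.

At B3LYP-D3(BJ)/def2-SVP one finds a barrier of 38.8 kcal/mol for the propyl member and of 41.0 kcal/mol for the cyanomethyl member; between the two lies a gap of 2.2 kcal/mol, the propyl member being the lower.

The barriers at ωB97M-V/def2-TZVP are 44.8 kcal/mol for the propyl member and 46.1 kcal/mol for the cyanomethyl member: the propyl member has the lower one, by 1.3 kcal/mol.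

Going from B3LYP-D3(BJ)/def2-SVP to ωB97M-V/def2-TZVP, the barrier of the propyl member moves by +6.0 kcal/mol, that of the cyanomethyl member by +5.1 kcal/mol; the cyanomethyl member's barrier less the propyl member's makes a gap of +2.2 kcal/mol before the change and of +1.3 kcal/mol after, a move of 0.9 kcal/mol.

Among 74 counted pairs that 90 reactions of the class form, the median size of a barrier's move is 6.0 kcal/mol, that of a gap's move 0.6 kcal/mol; 1.2 kcal/mol or less holds for eight of ten gaps; of the 55 pairs whose gap is called at B3LYP-D3(BJ)/def2-SVP, the order is kept at ωB97M-V/def2-TZVP by 45, turned round by none and too close to call for 10; this pair is one of those counted.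

With a further pair of the class in view, take the gap at B3LYP-D3(BJ)/def2-SVP as the estimate of the gap at ωB97M-V/def2-TZVP, usually to within 1.2 kcal/mol; the barriers themselves move at least twice as far: 6.0 kcal/mol in the median against 0.6 kcal/mol; none of these numbers says how accurate either level is.

For this pair the gap's move is 0.9 kcal/mol: within the 1.2 kcal/mol of eight in ten; the order of the two holds, with the propyl member the lower at B3LYP-D3(BJ)/def2-SVP as at ωB97M-V/def2-TZVP.

How often such an estimate holds was counted on some computed cases of the class; for further cases it may hold less often.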